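`Br[C@H:3]1[CH:7]=[CH:6][CH2:9]1`

For this one step, how far along its path does the saddle point lie, and where does that place the step among others of its class?

Read from the structures as drawn, the one substituent other than hydrogen on the reacting carbons is a bromine atom, and it sits on C3. Beside the bromine, C3 carries one hydrogen and is drawn as a stereocentre. Next to C3 in the ring stand C7 and C9. C7 and C6 are the two alkene carbons, each carrying one hydrogen, and C9 is a methylene carbon carrying two hydrogens. The reaction as drawn is `Br[C@H:3]1[CH:7]=[CH:6][CH2:9]1>>Br/[CH:3]=[CH:7]\[CH:6]=[CH2:9]`. The reactant `Br[C@H:3]1[CH:7]=[CH:6][CH2:9]1` is a four-membered carbon ring with a double bond between C7 and C6, and the product `[CH2:9]=[CH:6]/[CH:7]=[CH:3]\Br` is an open chain of the same four carbons, in the sequence C3, C7, C6, C9. The step drawn here, read from left to right, is an electrocyclic ring opening of a cyclobutene.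

Going round the ring gives the account of the step. The ring has four carbon-carbon bonds: C3-C7, C7-C6, C6-C9 and C3-C9. All four of them change. C3-C9 breaks; it joins the bromine-bearing carbon to the methylene carbon. No new bond forms between atoms that were apart. C3-C7 rises to a double bond. C6-C9 rises to a double bond. C7-C6 drops to a single bond. The one double bond at the centre of the four-carbon chain thus gives way to two double bonds at its ends.

Each atom can now be followed to its place in the diene. C3 keeps its bromine and its hydrogen and becomes an alkene carbon at one end of the chain, with C7 as its one carbon neighbour. C9 keeps both hydrogens and becomes the terminal methylene group at the other end, with C6 as its one carbon neighbour. C7 and C6 each keep their hydrogen and become the two inner carbons. No hydrogen moves, and the bromine stays on C3 throughout. In the product, C3 is no longer a stereocentre, and the bromine and C6 are drawn cis across the C3-C7 double bond.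

Counted from the minimum at the reactant end of the path, the energies are electronic, at B3LYP-D3(BJ)/def2-SVP in the gas phase; how far a bond has come is measured by the share made of its change in Wiberg bond order from end to end of the path. This step's barrier is 44.2 kcal/mol and its reaction energy -7.3 kcal/mol. At the saddle point C3-C9 measures 2.20 Å (bond order 0.59). The 210 steps of its class, computed alike, have a median of 45% for how far the breaking bond has come at the saddle point, and eight of ten lie between 41% and 49%; here it is 45%: this step lies inside that span. Cut in two at their median reaction energy, -9.5 kcal/mol, these steps part so: the more downhill half has its saddle points at a median of 46%, the other half at 43%: in this class the two halves do not part clearly; this step is of the less downhill half. Three classes, computed alike and ordered by their median reaction energies, each with that median and, behind it, the median of how far the bonds have come at its saddle points: 196 steps of the kind a retro-Diels-Alder loss of dinitrogen from the bicyclic adduct of an azine and an alkene: -35.2 kcal/mol, 39%; 94 steps of the kind a six-electron ring closure of a dienylketene to a cyclohexa-2,4-dienone: -28.2 kcal/mol, 28%; this step's own class, 210 steps: -9.5 kcal/mol, 45%.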